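`O=C(C(F)(F)F)[C:7]([CH:4]=[C:6]=[O:9])=[O:3].C[C:8](C(F)(F)F)=[O:10]`

Bonds to make: O3-C8 and C6-O10, in `O=C(C(F)(F)F)[C:7]([CH:4]=[C:6]=[O:9])=[O:3].C[C:8](C(F)(F)F)=[O:10]>>C[C@@:8]1(C(F)(F)F)[O:3][C:7](C(=O)C(F)(F)F)=[CH:4][C:6](=[O:9])[O:10]1`. Two bonds form and nothing leaves. Walking the atoms of `[O:9]=[C:6]=[CH:4][C:7](=[O:3])C(=O)C(F)(F)F`: O3 is the carbonyl oxygen on C7, C7 also carries a second carbonyl with a trifluoromethyl group on it, and C7 is joined to C4, the one carbon here with a hydrogen. C4 is joined to C6, the ketene carbon, and C6 holds O9. In `C[C:8](=[O:10])C(F)(F)F`, C8 carries a methyl group, a trifluoromethyl group and the carbonyl oxygen O10. Reading across the arrow, O3-C7 drops to a single bond, C8-O10 drops to a single bond, C4-C6 drops to a single bond, and C7-C4 rises to a double bond. The product `C[C@:8]1(C(F)(F)F)[O:10][C:6](=[O:9])[CH:4]=[C:7](C(=O)C(F)(F)F)[O:3]1` has a six-membered ring. Going round it, one meets C8, O3, C7, C4, C6 and O10, then C8 again. As drawn, from left to right, this step is a [4+2] cycloaddition of an alpha-oxoketene with a carbonyl compound to a 1,3-dioxin-4-one.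

Open points for these notes: how high is the saddle point between these two ends? Which number do I write down when somebody just says "the barrier"? How far does that number move from one kind of energy to the next? And where does the step land?

Convention for everything below: barriers are counted from the separated molecules; unless something else is named they are given in electronic energy, in the gas phase, at ωB97M-V/def2-TZVP//B3LYP-D3(BJ)/def2-SVP. Start from the bare number: the step has a 4.8 kcal/mol barrier in electronic energy above the separated molecules at ωB97M-V/def2-TZVP//B3LYP-D3(BJ)/def2-SVP in the gas phase. Everything after this belongs to that same saddle point, and each new kind of energy adds one correction to the list.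

Zero-point energy comes next, and with it the step has a 6.3 kcal/mol barrier in electronic energy with zero-point energy above the separated molecules at ωB97M-V/def2-TZVP//B3LYP-D3(BJ)/def2-SVP in the gas phase. For the same move, going from electronic energy to electronic energy with zero-point energy at B3LYP-D3(BJ)/def2-SVP in the gas phase raises the barrier, counted from the separated molecules, by 1.5 kcal/mol. Enthalpy is the next kind along, and here the step has a 5.8 kcal/mol barrier in enthalpy above the separated molecules at ωB97M-V/def2-TZVP//B3LYP-D3(BJ)/def2-SVP in the gas phase.

Now free energy, where the step carries a 19.8 kcal/mol barrier in free energy (harmonic, 1 atm) above the separated molecules at ωB97M-V/def2-TZVP//B3LYP-D3(BJ)/def2-SVP in the gas phase. Seen as a shift, going from electronic energy to free energy (harmonic, 1 atm) at B3LYP-D3(BJ)/def2-SVP in the gas phase raises the barrier, counted from the separated molecules, by 15.0 kcal/mol. Treating the low modes after Grimme, the step carries a 20.8 kcal/mol barrier in free energy (low modes after Grimme, 1 atm) above the separated molecules at ωB97M-V/def2-TZVP//B3LYP-D3(BJ)/def2-SVP in the gas phase.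

One more thing to vary, and a reminder to myself of what it is: a standard state says which fixed concentration of each dissolved species a free energy refers to. On the molar standard state, the harmonic treatment gives a 17.9 kcal/mol barrier in free energy (harmonic, 1 M) above the separated molecules at ωB97M-V/def2-TZVP//B3LYP-D3(BJ)/def2-SVP in the gas phase. With the Grimme treatment of the low modes, the same standard state gives an 18.9 kcal/mol barrier in free energy (low modes after Grimme, 1 M) above the separated molecules at ωB97M-V/def2-TZVP//B3LYP-D3(BJ)/def2-SVP in the gas phase.

Last, the landing point.

The step shows a reaction energy in electronic energy between the minima at the two ends of the path at B3LYP-D3(BJ)/def2-SVP in the gas phase that comes to -19.6 kcal/mol.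

The step has a reaction energy in electronic energy between the minima at the two ends of the path at ωB97M-V/def2-TZVP//B3LYP-D3(BJ)/def2-SVP in the gas phase that comes to -20.7 kcal/mol.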